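`Fc1ccccc1[C:2]#[N+:8][S-:1].C[C:7]#[C:6]CO`

Two bonds have to be made, C2-C7 and S1-C6, and the reaction as drawn puts them in front of us: `Fc1ccccc1[C:2]#[N+:8][S-:1].C[C:7]#[C:6]CO>>C[c:7]1[c:2](-c2ccccc2F)[n:8][s:1][c:6]1CO`. As drawn, from left to right, this step is a 1,3-dipolar cycloaddition of a nitrile sulfide to an alkyne. In the left-hand molecule, C2 carries the fluorophenyl ring and is triple-bonded to N8, which bears the formal positive charge, while S1 at the end of the chain bears the formal negative charge. In the alkyne, C7 carries the methyl group and C6 carries the hydroxymethyl group, with a triple bond between them. The product is a five-membered ring in which sulfur is bonded to nitrogen, and C2-N8 and C7-C6 are both ring bonds there.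

Two questions are open on our whiteboard. How high is the saddle point between these two molecules and this ring? And how far does that figure depend on the level at which we ask?

The saddle point and the minima on both sides were optimised at B3LYP-D3(BJ)/def2-SVP. That is where we begin, and each further level is a single point on those same geometries. What follows is electronic energy at B3LYP-D3(BJ)/def2-SVP in the gas phase wherever nothing else is named, with each barrier counted from the separated molecules. For the saddle point, the calculation finds an 8.1 kcal/mol barrier in electronic energy above the separated molecules at B3LYP-D3(BJ)/def2-SVP in the gas phase. The whole step, from the two molecules to the ring, comes out with a -77.9 kcal/mol reaction energy in electronic energy between the separate, relaxed molecules of the two sides at B3LYP-D3(BJ)/def2-SVP in the gas phase.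

Now we turn to another functional, taking M06-2X/6-31G(d) as our next level. Here the saddle point stands at a 12.0 kcal/mol barrier in electronic energy above the separated molecules at M06-2X/6-31G(d)//B3LYP-D3(BJ)/def2-SVP in the gas phase. We can put the shift on the board as well: in electronic energy in the gas phase, the change from B3LYP-D3(BJ)/def2-SVP to M06-2X/6-31G(d)//B3LYP-D3(BJ)/def2-SVP raises the barrier, counted from the separated molecules, by 3.9 kcal/mol. For the whole step, this level has a -81.0 kcal/mol reaction energy in electronic energy between the separate, relaxed molecules of the two sides at M06-2X/6-31G(d)//B3LYP-D3(BJ)/def2-SVP in the gas phase.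

Then we hold the functional and change the basis set, which brings us to M06-2X/def2-TZVP. The saddle point now comes out with a 14.1 kcal/mol barrier in electronic energy above the separated molecules at M06-2X/def2-TZVP//B3LYP-D3(BJ)/def2-SVP in the gas phase. The whole step carries a -77.5 kcal/mol reaction energy in electronic energy between the separate, relaxed molecules of the two sides at M06-2X/def2-TZVP//B3LYP-D3(BJ)/def2-SVP in the gas phase. Against the level of our geometries, in electronic energy in the gas phase, the change from B3LYP-D3(BJ)/def2-SVP to M06-2X/def2-TZVP//B3LYP-D3(BJ)/def2-SVP raises the barrier, counted from the separated molecules, by 6.0 kcal/mol.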